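A: What happens, bond by bond, when these two molecules join: `C[C:1]#[N+:5][O-:8].CC1(C)CC(C)(C)[C:9]1=[S:2]>>CC1(C)CC(C)(C)[C:9]12[O:8][N:5]=[C:1](C)[S:2]2`?

B: Start with the ring of atoms in which the bonds change. It has five members: C1, N5 and O8 from `C[C:1]#[N+:5][O-:8]`, and C9 and S2 from `CC1(C)CC(C)(C)[C:9]1=[S:2]`.

Read the first molecule atom by atom. C1 carries a methyl group and is joined by a triple bond to N5. N5 bears the formal positive charge, and it is bonded to O8, which bears the formal negative charge. The chain runs C1, N5, O8, and its two ends are C1 and O8.

In the second molecule, C9 is joined by a double bond to S2. C9 also stands in the carbon ring of that molecule. That carbon ring has four atoms, and each of the two ring atoms beside the sulfur-bearing carbon carries two methyl groups.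

Joining the two molecules takes two new bonds: C1-S2 and O8-C9. In the drawn product, S2-C9 drops to a single bond, and C1 and N5 share a double bond. Walking round the new ring gives C9, O8, N5, C1, S2 and back to C9. C9 then belongs to both rings.

The step drawn here, read from left to right, is a 1,3-dipolar cycloaddition of a nitrile oxide to a thiocarbonyl group.

Along the path the bonds change in one stage. Three things are open: where the transition state lies on the path, how high it stands, and how far the two forming bonds have come there.

Two conventions for the numbers: energies are given in electronic energy at B3LYP-D3(BJ)/def2-SVP in the gas phase, unless something else is named, and a barrier is counted from the complex of the two partners. Also, by bond order is meant the Wiberg bond order in the IAO basis.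

Now keep your eye on two pairs of atoms, C1 with S2 and O8 with C9. 24% into the stretch of the path in which the bonds change, the electronic energy at B3LYP-D3(BJ)/def2-SVP in the gas phase stands at 11.2 kcal/mol above the complex of the two partners; C1-S2 is 2.50 Å long (bond order 0.19), O8-C9 is 2.50 Å long (0.15).

Where does the transition state lie? The transition state comes at 33% of the stretch of the path in which the bonds change.

How high does it stand? The calculation gives a barrier in electronic energy above the complex of the two partners at B3LYP-D3(BJ)/def2-SVP in the gas phase that comes to 11.9 kcal/mol. Beside it stands a barrier in electronic energy above the complex of the two partners at ωB97M-V/def2-TZVP//B3LYP-D3(BJ)/def2-SVP in the gas phase that comes to 13.7 kcal/mol.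

How far have the two forming bonds come at that point? The two forming bonds have made 26% of their change in bond order at the transition state, on average: by that measure (under 40% early, over 60% late) it is early; where it lies on the way, in per cent of the stretch, is another measure.

Look again at the atoms of C1-S2 and O8-C9. 76% into the stretch of the path in which the bonds change, the electronic energy at B3LYP-D3(BJ)/def2-SVP in the gas phase stands at 6.7 kcal/mol below the complex of the two partners; C1-S2 is 1.92 Å long (bond order 0.89), O8-C9 is 1.90 Å long (0.65). At 76% of that stretch the path is not yet at its end: the energy there lies 23.0 kcal/mol above the minimum at the product end of the path. The computed step has a reaction energy of -29.7 kcal/mol in electronic energy between the minima at the two ends of the path at B3LYP-D3(BJ)/def2-SVP in the gas phase. With the geometries unchanged, a better level, ωB97M-V/def2-TZVP, gives this step a reaction energy of -39.0 kcal/mol.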